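`C[C:9]1=[CH:4][CH:2]=[CH:8]C1.C[CH:1]=[O:7]>>C[C@@:9]12C[C@@H:8]([CH:2]=[CH:4]1)[O:7][C@@H:1]2C`

`COC(=O)[C:9]1=[CH:4][CH:2]=[CH:8]C1.C[CH:1]=[O:7]>>COC(=O)[C@:9]12C[C@H:8]([CH:2]=[CH:4]1)[O:7][C@H:1]2C`

One class holds both reactions shown: taken from left to right as drawn, either one is a hetero-Diels-Alder reaction of a diene with a heterodienophile.

The methyl member and the methoxycarbonyl member differ in one group, the one on C9: a methyl group in the methyl member, a methoxycarbonyl group in the methoxycarbonyl member. The left-hand side of each reaction holds two molecules. One is a five-membered carbon ring with the double bonds C9-C4 and C2-C8, joined through C4-C2, and a methylene carbon linking C8 and C9. The other is acetaldehyde, with its double bond C1-O7. The right-hand side of each holds one bicyclic molecule: a six-membered ring of C9, C4, C2, C8, O7 and C1, bridged between C9 and C8 by that methylene carbon. Two bonds stand on the right-hand side that are absent from the left-hand side: C9-C1 and C8-O7. What is gone is three double bonds: C9-C4, C2-C8 and C1-O7 each drops to a single bond, while C4-C2 rises to a double bond. The changed group sits directly on C9 on both sides, on an atom whose bonds change: on the left-hand side at one end of the diene, on the right-hand side on the carbon that carries the new bond C9-C1.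

Both reaction energies are defined alike: the difference between the separate, relaxed molecules of the two sides, with the left-hand side subtracted; what is compared throughout is the electronic reaction energy at B3LYP-D3(BJ)/def2-SVP; two reaction energies within 1.0 kcal/mol of each other are too close to call; otherwise the more negative one is named as the lower; the structures of reactants and products were optimised once, in the gas phase, and both media use them.

Taken in the gas phase, the reaction energy is -7.5 kcal/mol in the methyl member's case and -4.2 kcal/mol in the methoxycarbonyl member's: a difference of 3.3 kcal/mol, and the methyl member lies lower.

In a conductor-like polarizable continuum model of toluene the methyl member shows a reaction energy of -6.1 kcal/mol, the methoxycarbonyl member one of -2.6 kcal/mol; the methyl member's reaction energy is the lower of the two, by 3.5 kcal/mol.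

Run the methoxycarbonyl member's reaction forwards and the methyl member's backwards, on paper: the energy of that exchange is the methoxycarbonyl member's reaction energy less the methyl member's.

Putting the conductor-like model of toluene in place of the gas phase shifts the methyl member's reaction energy by +1.4 kcal/mol and the methoxycarbonyl member's by +1.6 kcal/mol; the difference reads +3.3 kcal/mol in the gas phase and +3.5 kcal/mol in the conductor-like model of toluene and so changes by 0.2 kcal/mol.

In this class, where 479 pairs of 470 reactions are counted, the median sizes are 1.1 kcal/mol for the shift of a reaction energy and 0.3 kcal/mol for the change of a difference; in eight pairs out of ten the change stays at 0.7 kcal/mol or less; of 337 pairs with a lower member in the gas phase, that member is still the lower in the conductor-like model of toluene in 324, the other one in none, and the call is too close in 13; this pair was itself counted.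

On a further pair from this class, take the difference in the conductor-like model of toluene to be its value in the gas phase: within 0.7 kcal/mol of that value eight times out of ten; the ranking is kept in 324 of 337 ranked pairs; for a single reaction energy the median shift is 1.1 kcal/mol, two times the difference's 0.3 kcal/mol or more; the 0.7 kcal/mol reflects how the differences scatter, not how accurate the continuum model is.

This pair's own difference changes by 0.2 kcal/mol between the two settings, within the rule's 0.7 kcal/mol; the methyl member stays the lower member, in the gas phase and in the conductor-like model of toluene.

How often such an estimate holds was counted on some computed cases of the class; for further cases it may hold less often.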